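The groups on the reacting atoms are what a chemist reads first in `CCC/[C:4](C)=[S+:6]/[O-:9].C[C:5]#[C:7]C(F)(F)F>>CCC[C@:4]1(C)[S:6][O:9][C:7](C(F)(F)F)=[C:5]1C`. As drawn, from left to right, this step is a 1,3-dipolar cycloaddition of a sulfine (a thiocarbonyl oxide) to an alkyne. This sulfine has two forms, and this step starts from the one with the larger group on carbon across from the oxygen; its barrier and reaction energy count from that form alone. On the sulfine, C4 carries a methyl group and a propyl chain and is double-bonded to S6. S6 is drawn with a positive charge, and O9, the oxygen on it, with a negative one. In the alkyne, a triple bond joins C5, which carries a methyl group, to C7, which carries a trifluoromethyl group. Two new bonds form: C4-C5 links the sulfine's carbon to the methyl-bearing end of the alkyne, and O9-C7 links its oxygen to the end with the trifluoromethyl group. C4-S6 drops to a single bond and C5-C7 drops to a double bond. The product, `CCC[C@:4]1(C)[S:6][O:9][C:7](C(F)(F)F)=[C:5]1C`, is a five-membered ring that runs C4, S6, O9, C7, C5 and back to C4, with no formal charge left on S6 or O9. C4 now has four different neighbours: the methyl group, the propyl chain, S6 and C5.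

Each barrier stands above the separated molecules; nothing was optimised in a solvent model: the gas-phase geometries are kept, and the energy in such a model is computed on them as they are; the level is B3LYP-D3(BJ)/def2-SVP throughout, and the kind of energy is electronic. This step's barrier is 14.8 kcal/mol in the gas phase and 16.6 kcal/mol in a conductor-like polarizable continuum model of acetonitrile; the shift with the change of medium is +1.8 kcal/mol. In the class as counted, 695 steps, the shift of the barrier has +3.1 kcal/mol as its median and +1.5 kcal/mol to +4.2 kcal/mol as the span of eight in ten; this step, itself counted, lies within that span. As for a further step of this class, add 3.1 kcal/mol to its barrier in the gas phase to estimate the one in the conductor-like model of acetonitrile; the margin that goes with the estimate is 1.6 kcal/mol, the span's greatest distance from the median; the margin tells how well the one medium's barrier can stand in for the other's, nothing on the continuum model's accuracy; more than half of the median shift is margin here (1.6 kcal/mol of 3.1 kcal/mol): the direction carries to a further step, the size much less so. For the step at hand, 14.8 kcal/mol plus 3.1 kcal/mol gives 17.9 kcal/mol; the calculation in the conductor-like model of acetonitrile gives 16.6 kcal/mol; the two lie 1.3 kcal/mol apart, inside the margin; had nothing been added, 1.8 kcal/mol would lie between the two. The def2-SVP basis is too small for the bonds of oxidised sulfur. On the same geometries the more reliable ωB97M-V/def2-TZVP gives this step a gas-phase barrier of 24.6 kcal/mol.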